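The ring in which the bonds change, at the saddle point of `CC(=O)c1ccc([S@@:5](=O)[O:2][CH2:1][CH:3]=[CH2:6])cc1>>CC(=O)c1ccc([S@:5](=O)([CH2:6][CH:3]=[CH2:1])=[O:2])cc1`, holds five atoms: S5, O2, C1, C3 and C6. As drawn, from left to right, this step is a [2,3] rearrangement of an allyl sulfinate to an allyl sulfone. In the reactant, the sulfur atom S5 carries three groups as drawn: a doubly bonded oxygen atom, the singly bonded oxygen atom O2, and a benzene ring with an acetyl group para to sulfur. O2 links S5 to the allyl chain. Within that chain, C1 is the methylene carbon attached to O2, C3 is the inner carbon with one hydrogen, and C6 is the terminal methylene carbon, joined to C3 by the double bond of the chain. C6 has no bond to sulfur in the reactant. The step breaks C1-O2 and forms C6-S5, which exchanges the oxygen-bound end of the chain for a sulfur-bound end at the opposite carbon. O2-S5 rises to a double bond, C3-C1 rises to a double bond, and C6-C3 drops to a single bond. In the product, S5 bears two doubly bonded oxygen atoms, the aryl ring and the methylene carbon C6, while C1 is the new terminal methylene carbon.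

B3LYP-D3(BJ)/def2-SVP, gas phase, for energies, geometries and harmonic frequencies alike; in this class one molecule passes through the saddle point, and both barriers count from the reactant at its lowest located minimum. Vibrations keep half a quantum each even at absolute zero: the zero-point energy; its change on the way to the saddle point goes into the barrier. -0.8 kcal/mol: that is the correction of this step, whose barrier is 33.3 kcal/mol in electronic energy and 32.5 kcal/mol with zero-point energy. 48 of this class's steps give a median correction of -1.1 kcal/mol; their middle four fifths span -1.4 kcal/mol to -0.9 kcal/mol; the step told here lies over that range. An estimate for a further step of the class: its electronic barrier with 1.1 kcal/mol taken off, give or take 0.3 kcal/mol; at least four counted steps in five bear that out. What the median correction gives here, 32.2 kcal/mol, misses the computed 32.5 kcal/mol by 0.3 kcal/mol: inside the margin; the margin is the longer of that range's two sides from the median, so a step beyond the end nearer the median can still lie inside it.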